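`[H]/N=[C:5](\[C:4](N)=[CH:8]/N)[NH:3]N`

The bonds to be made and broken lie among N3, C8 and C4 in this step: `[H]/N=[C:5](\[C:4](N)=[CH:8]/N)[NH:3]N>>[H]/N=[C:5]1\[C-:4](N)[C@H:8](N)[N@@H+:3]1N`. What changes in this step is this: a carbon-nitrogen bond forms and a carbon-carbon double bond becomes a single bond; the class of this step holds steps that start from one molecule, taken from a public data set and computed anew, that share one pattern of such changes with it. Of a structure only the changing bonds, and which of them have an atom in common, decide on membership; 10 non-hydrogen atoms is the largest member's size.

What is the reactant? It is one open-chain molecule, uncharged as drawn, with no ring. C5 carries a doubly bonded nitrogen with its hydrogen and stands between C4 and N3. N3 bears one hydrogen and an amino group. C4 bears an amino group and is double-bonded to C8, and C8 bears one hydrogen and an amino group.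

Which bonds change, as drawn? N3-C8 forms, and it joins the nitrogen to the outer carbon of the double bond. C4-C8 drops to a single bond. No bond breaks in the drawing.

What is new in the product? A four-membered ring runs through N3, C5, C4 and C8. N3 now holds four bonds, to C5, C8, its hydrogen and its amino group, and carries a formal positive charge. C4 carries a formal negative charge. C8 is now a saturated carbon, drawn as a stereocentre with its hydrogen, its amino group, N3 and C4 around it.

The geometries come from B3LYP-D3(BJ)/def2-SVP; the barriers, electronic energies in the gas phase, count from the minimum at the reactant end of the path.

-0.1 kcal/mol: by so much this step's barrier moves from B3LYP/def2-SVP, 54.4 kcal/mol, to B3LYP-D3(BJ)/def2-SVP, 54.3 kcal/mol. Of its class 96 steps are computed alike: for them that move has a median of -0.4 kcal/mol, and eight of ten lie between -1.3 kcal/mol and +0.4 kcal/mol: this step lies inside that span. In the median the class hardly moves, by -0.4 kcal/mol: what matters is the allowance; for a next step computed alike expect the barrier at B3LYP-D3(BJ)/def2-SVP within 0.9 kcal/mol of its barrier at B3LYP/def2-SVP plus the class's median: in the class itself that held for eight of ten or more of the steps. If nothing is added, this step's barrier at B3LYP/def2-SVP is 0.1 kcal/mol off the one at B3LYP-D3(BJ)/def2-SVP; adding the median gives 54.0 kcal/mol and leaves 0.3 kcal/mol: within the allowance; here the barrier at B3LYP/def2-SVP taken as it is lies nearer than the sum. The 96 steps counted include this step.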